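`C[C:7](C)([O:8]O)[CH:3]=[O:6]`

C7 bears two methyl groups and a hydroperoxy group, bound through O8, and it is bonded to the formyl carbon C3, which carries one hydrogen and the doubly bound oxygen O6: `C[C:7](C)([O:8]O)[CH:3]=[O:6]>>C[C:7]1(C)[O:6][C@@H:3]1[O:8]O`. The class of this step gathers steps that start from one molecule, drawn from two public data sets and recomputed at one level, in each of which, as here, two carbon-oxygen bonds form, a carbon-oxygen bond breaks and a carbon-oxygen double bond becomes a single bond. Of a structure only the changing bonds, and which of them have an atom in common, decide on membership; 10 non-hydrogen atoms is the largest member's size. The starting molecule `C[C:7](C)([CH:3]=[O:6])[O:8]O` is an alpha-hydroperoxy aldehyde. The reactant has no ring and no stereocentre; neither structure carries a formal charge. Of the two peroxide oxygens, O8 is the one on carbon; the other carries a hydrogen. Four atoms react: C3, O6, C7 and O8. The bond C7-O8 breaks, and O8 forms the new bond C3-O8 to the formyl carbon. In the same step O6 forms the new bond C7-O6, and C3-O6 drops to a single bond. At the saddle point the reacting atoms form a ring of four atoms. The product `C[C:7]1(C)[O:6][C@@H:3]1[O:8]O` is an epoxide whose three-membered ring holds C3, O6 and C7: C3 now bears one hydrogen and the hydroperoxy group, C7 its two methyl groups, and C3 is a stereocentre, drawn in one configuration. The two barriers are taken from the minimum at the reactant end of the path; one level serves throughout, B3LYP-D3(BJ)/def2-SVP in the gas phase, for geometries and harmonic frequencies too; in this class one molecule passes through the saddle point. The zero-point energy is the vibrational energy left at absolute zero; the saddle point's share less the starting point's is added to the electronic barrier. A correction of -2.2 kcal/mol leads from this step's barrier of 57.3 kcal/mol in electronic energy to 55.1 kcal/mol with zero-point energy. Among 65 steps of this class the correction runs from -3.2 kcal/mol to -1.1 kcal/mol in four cases of five, with -1.8 kcal/mol as its median; the step told here lies inside that range. With only the electronic barrier of a further step in hand: take off 1.8 kcal/mol, keep 1.4 kcal/mol as margin; at least four of five counted steps lay inside. For this step the median correction gives 55.5 kcal/mol, the computed barrier 55.1 kcal/mol: a gap of 0.4 kcal/mol, inside the margin.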